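The bonds that have to be made and broken are named here by the atom labels of the reaction as drawn: `Fc1ccccc1[C:5]#[N+:3][O-:8].COC(=O)[C:6]#[C:2]C(F)(F)F>>COC(=O)[c:6]1[o:8][n:3][c:5](-c2ccccc2F)[c:2]1C(F)(F)F`. As drawn, from left to right, this step is a 1,3-dipolar cycloaddition of a nitrile oxide to an alkyne.

The nitrile oxide `[O-:8][N+:3]#[C:5]c1ccccc1F` is built on a chain of three labelled atoms. C5 carries a benzene ring and is triple-bonded to N3; N3, with a formal positive charge, is singly bonded to O8, which has a formal negative charge. The benzene ring bears a fluorine on the ring carbon next to the one attached to C5. The alkyne `COC(=O)[C:6]#[C:2]C(F)(F)F` has its triple bond between C6 and C2. C6 bears a methyl ester group, attached through the carbonyl carbon, and C2 bears a trifluoromethyl group. Neither alkyne carbon carries a hydrogen, and C5 carries none either.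

Two new bonds join the molecules. C5-C2 forms between the carbon of the nitrile oxide and the alkyne carbon that bears the trifluoromethyl group. O8-C6 forms between the oxygen of the nitrile oxide and the alkyne carbon that bears the ester group. As drawn, no bond between labelled atoms breaks outright: the three bonds present at the start each remain between the same two atoms. N3-O8 still links nitrogen to oxygen, and the drawing of the product carries no formal charge on either atom. C5-N3 and C2-C6, each a triple bond in the reactants, stand in the product as ring bonds.

The product `COC(=O)[c:6]1[o:8][n:3][c:5](-c2ccccc2F)[c:2]1C(F)(F)F` has a five-membered ring of O8, N3, C5, C2 and C6. In this ring C5 bears the fluorinated benzene ring, C2 the trifluoromethyl group, and C6 the ester group.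

In this class two molecules meet at the saddle point; level, geometries and harmonic frequencies: B3LYP-D3(BJ)/def2-SVP, gas phase; both barriers count from the separated molecules. The energy that vibrations keep at absolute zero, the zero-point energy, differs between starting point and saddle point: that difference is added. 4.9 kcal/mol in electronic energy, 5.3 kcal/mol with zero-point energy: a correction of +0.4 kcal/mol. In the 118 reactions counted for this class the median correction is +0.6 kcal/mol, four in five from +0.3 kcal/mol to +1.0 kcal/mol. Adding 0.6 kcal/mol to the electronic barrier of each of these reactions gave the one with zero-point energy to within 0.4 kcal/mol in at least four cases in five: the margin to keep. This reaction's own sum, 5.5 kcal/mol, misses the computed 5.3 kcal/mol by 0.2 kcal/mol: inside the margin.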